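Note for later, groups on the reacting atoms straight off the drawing: `Br[c:1]1o[cH:9][cH:3][cH:8]1.N/C(=[O+]\[B-](F)(F)F)[CH:2]=[CH2:7]>>N/C(=[O+]\[B-](F)(F)F)[C@H:2]1[C@@:1]2(Br)O[C@H:9]([CH:3]=[CH:8]2)[CH2:7]1`. In the furan, bromine sits on C1, right beside the ring oxygen, and C8 is the ring carbon on the far side of C1. Across the ring oxygen stands C9, which carries one hydrogen, as do C8 and C3. On the alkene partner, C2 bears the amide carbon and C7 is a plain methylene end. The amide oxygen holds boron trifluoride, drawn with a formal plus on oxygen and a formal minus on boron.

So this is a Diels-Alder step: the ends of the diene are C1 and C9, flanking the ring oxygen, and the alkene brings C2 and C7. The drawing pairs C1 with C2 and C9 with C7. Bromine and the amide group end up on neighbouring carbons.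

Bookkeeping, bond by bond: two bonds form, C1-C2 and C9-C7, and none breaks. C2-C7 drops to a single bond, C1-C8 and C3-C9 drop to single bonds, and C8-C3 rises to a double bond. The furan ring is gone in the product: as drawn, it is a six-membered carbocycle with the oxygen as a one-atom bridge between C1 and C9. Bromine stays on C1, now a bridgehead, the amide with its boron trifluoride stays on C2, and the one remaining alkene is C8-C3.

At the transition state the reacting atoms C1, C2, C7, C9, C3 and C8 form a ring of six atoms, and the shape is exo, boron anti, with the amide carbonyl s-cis to the reacting C2-C7 double bond. How high is this saddle point?

Energies are electronic, at B3LYP-D3(BJ)/def2-SVP; the barrier is counted from the complex of the two partners; each number in a solvent rests on single points at the gas-phase geometries and is set against the gas phase; 0.5 kcal/mol or less counts as about the same. For this addition the calculation arrives at a barrier of 22.1 kcal/mol in the gas phase. In acetonitrile the conductor-like model lowers the barrier by 5.1 kcal/mol and SMD lowers it by 6.0 kcal/mol. In toluene the conductor-like model lowers the barrier by 2.8 kcal/mol and SMD lowers it by 3.2 kcal/mol. Acetonitrile leaves the barrier 2.3 kcal/mol below where toluene leaves it, both in the conductor-like model. Charges are IAO charges. The labelled atoms are the four furan carbons C1, C8, C3 and C9 and the two alkene carbons C2 and C7: C1-C2 and C9-C7 form between them, C2-C7, C1-C8 and C3-C9 drop to single bonds, and C8-C3 rises to a double bond. Signs aside, the labelled atoms bear 0.13 e more charge at the transition state than at the reactant end of the path. Of every 100 steps computed alike whose labelled atoms bear over 0.10 e more charge, signs aside, at the transition state, acetonitrile in the conductor-like model lowers the barrier in 64, leaves it about the same in 20 and raises it in 16: this step is one of the 64 with the lower barrier; in SMD acetonitrile lowers this step's barrier.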